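Start with what sits on the reacting atoms in `C[C:4]1=[CH:2]CCCC1=O.FC(F)(F)[C:8](=[O:1])[O:9][OH:7]>>C[C@@:4]12C(=O)CCC[C@@H:2]1[O:7]2.FC(F)(F)[C:8]([OH:1])=[O:9]`. Take the ring: it has six members, and its double bond joins C4 to C2. C4 carries the methyl group and stands next to the ketone carbon of the ring. C2 carries one hydrogen and stands next to a ring methylene. Now the other molecule: O7 holds H7 and is bonded to O9, and O9 sits on C8, which also carries the double-bonded O1 and the trifluoromethyl group.

What has to change? Compare the two sides, and you see that C4-O7 and C2-O7 form, so a three-membered ring closes through O7. O7-O9 and O7-H7 break, and H7-O1 forms. C4-C2 drops to a single bond, C8-O1 drops to a single bond, and O9-C8 rises to a double bond. As drawn, from left to right, this step is an epoxidation of an alkene by a peracid (the Prilezhaev reaction).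

The saddle point and the minima on both sides were optimised at B3LYP-D3(BJ)/def2-SVP in the gas phase, and every other level here is a single point on those geometries. So you have two questions to keep open. How high is the barrier at each level? And how far apart do those numbers lie for this one saddle point?

Before any number, read every energy as electronic energy at B3LYP-D3(BJ)/def2-SVP in the gas phase unless the sentence names something else, and every barrier as measured from the separated molecules. At the level of the optimisation, the calculation finds a barrier of 6.4 kcal/mol at B3LYP-D3(BJ)/def2-SVP in the gas phase, in electronic energy, above the separated molecules. The first single point brings a barrier of 12.1 kcal/mol at B3LYP/def2-SVP//B3LYP-D3(BJ)/def2-SVP in the gas phase, in electronic energy, above the separated molecules. The second single point brings a barrier of 14.5 kcal/mol at ωB97X-D/6-311+G(d,p)//B3LYP-D3(BJ)/def2-SVP in the gas phase, in electronic energy, above the separated molecules.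

And the two sides of the reaction? The optimisation level assigns the step a -49.6 kcal/mol reaction energy at B3LYP-D3(BJ)/def2-SVP in the gas phase, in electronic energy, between the separate, relaxed molecules of the two sides. From the first single point you get a -49.4 kcal/mol reaction energy at B3LYP/def2-SVP//B3LYP-D3(BJ)/def2-SVP in the gas phase, in electronic energy, between the separate, relaxed molecules of the two sides. The second single point yields a -54.3 kcal/mol reaction energy at ωB97X-D/6-311+G(d,p)//B3LYP-D3(BJ)/def2-SVP in the gas phase, in electronic energy, between the separate, relaxed molecules of the two sides.

Now return to the barrier and set each single point against the level of the optimisation. For the first, with B3LYP-D3(BJ)/def2-SVP as the reference, B3LYP/def2-SVP//B3LYP-D3(BJ)/def2-SVP gives a barrier, counted from the separated molecules, that is 5.7 kcal/mol higher, in electronic energy in the gas phase. For the second, with B3LYP-D3(BJ)/def2-SVP as the reference, ωB97X-D/6-311+G(d,p)//B3LYP-D3(BJ)/def2-SVP gives a barrier, counted from the separated molecules, that is 8.1 kcal/mol higher, in electronic energy in the gas phase.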